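Let us put on the board what the forecaster could see and what it could not. It could see the structures, the bonds that change, the level and the medium. It could see no number from the calculation, neither an energy nor a length. Here is the step as drawn, and we read it the same way, from left to right: `C[c:1]1[n:7][cH:8][cH:2][n:9][n:11]1.CO/[CH:6]=[CH:10]/C=O>>CO[C@@H:6]1[C@:1]2(C)[N:7]=[CH:8][C@@H:2]([N:9]=[N:11]2)[C@H:10]1C=O`.

The step drawn here, read from left to right, is a Diels-Alder reaction of an azine with an alkene.

Partner A is `C[c:1]1[n:7][cH:8][cH:2][n:9][n:11]1`, which bears C1, C2, N7, C8, N9 and N11, and partner B is `CO/[CH:6]=[CH:10]/C=O`, which bears C6 and C10.

Let us walk round the ring of partner A. C1 carries the methyl group, then come N7, C8, C2, N9 and N11, and N11 closes back onto C1. Partner B has the methoxy group on C6 and the aldehyde group on C10. Two bonds form, C1-C6 and C2-C10. C6-C10 drops to a single bond. N11-N9 rises to a double bond, and N7-C8 rises to a double bond. C1 and C2 end up linked three ways: through N11 and N9, through N7 and C8, and through C6 and C10.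

Now the reasoning from those structures alone. The forecaster reasoned that the ring should accept electron density from the alkene, and that the aldehyde would drain some of the nucleophilicity of the enol ether. The loss of delocalization in the ring and the weakened donor should push the barrier up, while the polarization of the alkene and the matching of charges should hold it back. The largest donor coefficient was expected on C10, and C2 was expected to be a good acceptor site, so C2-C10 should be the more advanced bond. C6 should be the less nucleophilic end, and C1-C6 should trail behind. The forecaster concluded that bond formation would be partial and that the transition state would be central.

Now we turn to the calculation. The structure in question is the form of the transition state in which the aldehyde carbonyl group lies s-trans to the reacting C6-C10 double bond. It is a saddle point with a single imaginary frequency of 543i cm-1. The path has a single stage.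

Where do the forming bonds stand? The optimised structure has a C1-C6 distance of 2.20 Å at the transition state. The forecast of 2.45 Å for C1-C6 proved 0.25 Å too long. Its partner on the other end of the alkene comes with a C2-C10 distance of 1.96 Å. The forecast of 2.15 Å for C2-C10 proved 0.19 Å too long. For scale, we write beside them a C1-C6 distance of 1.58 Å at the product end of the path and a C2-C10 distance of 1.56 Å.

Distances alone give us no measure of progress, so let us bring in electronic structure. By bond order is meant the Wiberg bond order in the IAO basis, by charge the IAO charge, at B3LYP-D3(BJ)/def2-SVP. The saddle point carries C1-C6 with a bond order of 0.35 at the transition state and C2-C10 with a bond order of 0.51. The same structure has C6-C10 with a bond order of 1.27, N11-N9 with a bond order of 1.65 and N7-C8 with a bond order of 1.64. C1-C6 stands at 39% of its change in bond order, and C2-C10 stands at 55% of its change in bond order. On average the two forming bonds stand at 47% of their change in bond order, with a synchronicity of 0.83 at the transition state. The blind forecast that the transition state would be central holds: the transition state is central.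

What about the orbitals of the free partners? On the board we set the HOMO of partner B at -6.7 eV at B3LYP-D3(BJ)/def2-SVP and the LUMO of partner A at -2.1 eV at B3LYP-D3(BJ)/def2-SVP. The gap from the HOMO of partner B to the LUMO of partner A at B3LYP-D3(BJ)/def2-SVP, 4.6 eV, is smaller than the gap from the HOMO of partner A to the LUMO of partner B at B3LYP-D3(BJ)/def2-SVP, 5.2 eV. How much charge has crossed by the saddle point? Partner B has given up 0.12 e of charge at the transition state, and partner A has taken up 0.12 e of charge at the transition state.

That leaves the energy, and we should fix our convention before writing any of it down. Unless the sentence names something else, read every energy as electronic energy at ωB97X-D/def2-TZVP on geometries from B3LYP-D3(BJ)/def2-SVP in the gas phase and every barrier as measured from the complex of the two partners. What does it cost to put each partner into its saddle-point shape? The electronic distortion energy of partner B at B3LYP-D3(BJ)/def2-SVP in the gas phase, 18.6 kcal/mol, is smaller than that of partner A, 28.0 kcal/mol. Against that cost we write an electronic interaction energy of -22.2 kcal/mol between the two distorted partners at the transition state at B3LYP-D3(BJ)/def2-SVP in the gas phase. Across the whole path, the calculation arrives at a reaction energy that comes to 7.1 kcal/mol between the minima at the two ends of the path, in electronic energy at ωB97X-D/def2-TZVP//B3LYP-D3(BJ)/def2-SVP in the gas phase.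

The last question on the board is how high the climb from the complex goes. One set of structures, the saddle point and the minima on both sides as optimised at B3LYP-D3(BJ)/def2-SVP, gives a barrier in electronic energy above the complex of the two partners in the gas phase of 33.6 kcal/mol at B3LYP-D3(BJ)/def2-SVP, 36.3 kcal/mol at B3LYP-D3(BJ)/def2-TZVP, 33.7 kcal/mol at M06-2X/6-311+G(d,p), 35.3 kcal/mol at ωB97X-D/def2-SVP and 37.8 kcal/mol at ωB97X-D/def2-TZVP. The blind forecast of 22.0 kcal/mol for the barrier in electronic energy above the complex of the two partners at ωB97X-D/def2-TZVP//B3LYP-D3(BJ)/def2-SVP in the gas phase proved 15.8 kcal/mol too low.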